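`[Pd+:4](<-[P:6](C1CCCCC1)(C1CCCCC1)C1CCCCC1)(<-[OH:5][B-:1](O)(O)[c:3]1ccc(F)cc1)[c:2]1ncc2nc(-c3ccc(N(C)C)cc3)cn2c1>>[Pd:4](<-[P:6](C1CCCCC1)(C1CCCCC1)C1CCCCC1)([c:3]1ccc(cc1)F)(<-[OH:5][B:1](O)O)[c:2]1cn2c(nc(c2)-c2ccc(cc2)N(C)C)cn1` From the dimethylamino group the drawing runs through a phenyl ring to the imidazole part of a fused imidazopyrazine, whose pyrazine carbon C2 is bonded to Pd4. Pd4 carries tricyclohexylphosphine through P6. The remaining bonded group on the metal is the hydroxyl oxygen O5 of a borate, and B1 also holds further hydroxyl groups and, through C3, a fluorophenyl ring. The drawing places the positive charge on Pd4 and the negative charge on B1. C3 already touches Pd4 at the start, though the drawing shows no bond between the two. What happens here is the transmetalation of an aryl boronate to palladium. The bond Pd4-C3 is completed, and C3-B1 is lost. OrbMol v2 (a neural network potential) produced both geometries and energies.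

Reading the drawing alone, the forecaster saw a cationic palladium centre with an open site opposite P6, paired with a four-coordinate borate held through O5, and judged that the electron-rich aryl group on B1 was being pushed toward an electrophilic metal. It took the ring of Pd4, O5, B1 and C3 as preorganised, with C3 already leaning on the metal, and thought little reorganisation was needed. At the saddle point it pictured C3 bridging boron and palladium while the fluorophenyl ring tilted and slid first its pi face and then its carbon lobe onto Pd4, and B1 relaxed toward planar, still tied through O5, which stayed opposite C2. It reasoned that the phosphine, a strong donor opposite C3, would hold the forming bond somewhat long and make the saddle point slightly late. It expected the carbon-boron bond to stretch substantially and the forming bond to stand only a little beyond its final length. Charge neutralisation in the gas phase argued for a modest barrier, it thought, though the stabilised start and the strained ring would cost something. It foresaw a strongly downhill product.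

This is one step of the cycle, from a complex taken as already formed. At the transition state C3 stands opposite P6, and O5 opposite C2, and at the transition state the angle P6-Pd4-C3 is 176°, at the end 175°. Pd4-C3 runs from 2.36 Å through 2.16 Å at the saddle to 2.03 Å; for the forming bond at the transition state the forecast stood at 2.25 Å, 0.09 Å too long. C3-B1 is 1.65 Å at the start and 2.00 Å at the saddle point; for the breaking bond at the transition state the forecast stood at 1.90 Å, 0.10 Å too short. At the start the angle Pd4-C3-B1 is 86°, at the transition state 77°. Pd4-O5 goes from 2.13 Å at the start to 2.15 Å at the saddle, and B1-O5 is 1.55 Å at the start, 1.48 Å at the transition state and 1.40 Å at the end. The potential imitates ωB97M-V in def2-TZVPD. At the transition state Pd4-P6 reads 2.32 Å; it is 2.26 Å at the start and 2.40 Å at the end. Counting starts at the starting form, in gas-phase electronic energy, where nothing else is named. The path passes through a saddle point 14.1 kcal/mol above the start in electronic energy, and the thermal treatment gives a free energy barrier of 13.4 kcal/mol at 298 K (low modes treated after Grimme). The path was traced from a single initial conformer. On the barrier in electronic energy the forecaster gave 10.0 kcal/mol, which is 4.1 kcal/mol too low. The end minus the start is -0.7 kcal/mol in electronic energy, too little to call one the lower, and in free energy at 298 K the end lies at -1.8 kcal/mol against the start. At this level, and counted from this start, the end lies higher than the strongly downhill product that the forecaster foresaw.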